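How high is the barrier of this step, when one saddle point can be quoted as several numbers?

Start with the drawing: `COC(=O)C[C:7]#[N+:2][S-:8].COC(=O)O[CH:5]=[CH2:4]>>COC(=O)C[C:7]1=[N:2][S:8][CH2:4][C@H:5]1OC(=O)OC`. On the left, C7 carries a methylene group that leads to a methyl ester. C7 is triply bonded to N2, which bears a formal positive charge, and N2 holds the terminal sulfur S8, which bears a formal negative charge. In the other molecule, C5 carries the oxygen of a methyl carbonate, and C4 is a bare methylene end. Two bonds form, C7-C5 and S8-C4. C5-C4 drops to a single bond, and C7-N2 is drawn as a double bond in the product. The product holds a five-membered ring.

The step drawn here, read from left to right, is a 1,3-dipolar cycloaddition of a nitrile sulfide to an alkene.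

Here is what a forecaster expected from the structures alone. The forecaster reasoned that the nitrile sulfide was a high-energy, weakly stabilised dipole. The forecaster reasoned that the oxygen on C5 activated the alkene. The forecaster inferred its figure for the barrier from those two points. The forecaster reasoned that a triple bond and a carbon-carbon pi bond would give way to two new sigma bonds. It expected the discharge of the unstable dipole to make the step exothermic.

Before any number, we need the convention: the level is ωB97M-V/def2-TZVP//B3LYP-D3(BJ)/def2-SVP in the gas phase and the energies are given in electronic energy, unless something else is named; a barrier is counted from the separated molecules. For this saddle point the calculation finds a barrier in electronic energy above the separated molecules at ωB97M-V/def2-TZVP//B3LYP-D3(BJ)/def2-SVP in the gas phase that comes to 7.5 kcal/mol. On the climb itself, the blind forecast of 14.0 kcal/mol for the barrier in electronic energy above the separated molecules at ωB97M-V/def2-TZVP//B3LYP-D3(BJ)/def2-SVP in the gas phase was 6.5 kcal/mol too high.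

Now we can go patiently from one kind of energy to the next. The zero-point term is the first correction, and it brings a barrier in electronic energy with zero-point energy above the separated molecules at ωB97M-V/def2-TZVP//B3LYP-D3(BJ)/def2-SVP in the gas phase that comes to 8.7 kcal/mol.

The enthalpy of activation is the enthalpy difference between the saddle point and the separated molecules, which is the electronic energy plus the zero-point energy, the thermal energy and the pressure-volume term. For this step we have a barrier in enthalpy above the separated molecules at ωB97M-V/def2-TZVP//B3LYP-D3(BJ)/def2-SVP in the gas phase that comes to 8.0 kcal/mol.

Free energy is the next kind, and here we meet a barrier in free energy (harmonic, 1 atm) above the separated molecules at ωB97M-V/def2-TZVP//B3LYP-D3(BJ)/def2-SVP in the gas phase that comes to 23.6 kcal/mol. Going from electronic energy to free energy (harmonic, 1 atm) at B3LYP-D3(BJ)/def2-SVP in the gas phase raises the barrier, counted from the separated molecules, by 16.1 kcal/mol. The treatment of the low modes is the next choice, and it brings a barrier in free energy (low modes after Grimme, 1 atm) above the separated molecules at ωB97M-V/def2-TZVP//B3LYP-D3(BJ)/def2-SVP in the gas phase that comes to 23.8 kcal/mol. Last comes the standard state, with a barrier in free energy (harmonic, 1 M) above the separated molecules at ωB97M-V/def2-TZVP//B3LYP-D3(BJ)/def2-SVP in the gas phase that comes to 21.7 kcal/mol and a barrier in free energy (low modes after Grimme, 1 M) above the separated molecules at ωB97M-V/def2-TZVP//B3LYP-D3(BJ)/def2-SVP in the gas phase that comes to 21.9 kcal/mol.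

So where does the step lead? The path has a reaction energy of -33.5 kcal/mol in electronic energy between the minima at the two ends of the path at B3LYP-D3(BJ)/def2-SVP in the gas phase. The step also shows a reaction energy of -43.6 kcal/mol in electronic energy between the minima at the two ends of the path at ωB97M-V/def2-TZVP//B3LYP-D3(BJ)/def2-SVP in the gas phase. The calculation finds a reaction energy of -54.5 kcal/mol in electronic energy between the separate, relaxed molecules of the two sides at ωB97M-V/def2-TZVP//B3LYP-D3(BJ)/def2-SVP in the gas phase. The blind forecast of -46.0 kcal/mol for the reaction energy in electronic energy between the separate, relaxed molecules of the two sides at ωB97M-V/def2-TZVP//B3LYP-D3(BJ)/def2-SVP in the gas phase was 8.5 kcal/mol too high.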